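`CC(C)(C)[N+:4]([BH3-:7])=[C:5](C)C>>CC(C)(C)[N:4]([BH2:7])[CH:5](C)C`

`C[C:5](C)=[N+:4](C1CC1)[BH3-:7]>>C[CH:5](C)[N:4](C1CC1)[BH2:7]`

As drawn, from left to right, either reaction is a hydride shift from boron to carbon in the Lewis adduct of a borane and an imine.

In both reactions the same core is drawn: N4 is doubly bonded to C5, which carries two methyl groups, and singly bonded to B7, which carries three hydrogens, H7 among them. N4 bears the formal positive charge and B7 the formal negative charge. The B7-H7 bond breaks, the H7-C5 bond forms, and C5-N4 drops to a single bond. The one group that is changed is the third substituent on N4: a tert-butyl group in the tert-butyl member, a cyclopropyl ring of three carbons in the cyclopropyl member. This group is attached directly to N4, one end of C5-N4 and the neighbour of both C5 and B7. Each product is a neutral aminoborane: N4 carries B7, which keeps two hydrogens, the varied group and an isopropyl group, in which C5 holds the former H7 and the two methyl groups.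

The barriers are told in electronic energy, all of them at B3LYP-D3(BJ)/def2-SVP; at 1.0 kcal/mol or less a gap counts as too close to call; the energies in both media rest on the geometries optimised in the gas phase; the zero of both barriers is the reactant at its lowest located minimum. In the gas phase the calculation gives 21.2 kcal/mol for the tert-butyl member and 25.4 kcal/mol for the cyclopropyl member; between the two lies a gap of 4.2 kcal/mol, the tert-butyl member being the lower. The barriers in a conductor-like polarizable continuum model of toluene are 22.8 kcal/mol for the tert-butyl member and 27.2 kcal/mol for the cyclopropyl member: the tert-butyl member has the lower one, by 4.4 kcal/mol. Going from the gas phase to the conductor-like model of toluene, the barrier of the tert-butyl member moves by +1.6 kcal/mol, that of the cyclopropyl member by +1.8 kcal/mol; the gap between the two, counted as the cyclopropyl member's barrier less the tert-butyl member's, changes from +4.2 kcal/mol to +4.4 kcal/mol, by 0.2 kcal/mol. Among 115 counted pairs that 80 reactions of the class form, 1.4 kcal/mol is the median size of a barrier's move and 0.3 kcal/mol that of a gap's; eight of ten gaps move by 0.6 kcal/mol or less; 75 of the pairs have a gap that is called in the gas phase: in the conductor-like model of toluene the order is kept in 71 of these, turned round in none and too close to call in 4; the count holds this pair too. Where a further pair of the class comes in, carry the gap over from the gas phase to the conductor-like model of toluene unchanged and allow 0.6 kcal/mol, which covers eight cases of ten; a single barrier is another matter: its median move, 1.4 kcal/mol, is at least twice the gap's, 0.3 kcal/mol; the 0.6 kcal/mol comes from the spread of the gaps' moves and holds nothing of the error of the continuum model. Worked on this pair: a move of 0.2 kcal/mol, within the 0.6 kcal/mol that eight of ten keep; the tert-butyl member has the lower barrier in the gas phase and in the conductor-like model of toluene alike: the order holds.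

How often such an estimate holds was counted on some computed cases of the class; for further cases it may hold less often.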